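`C/[C:7]([CH3:3])=[CH:2]/[CH:9]=[N:4]/c1cccc(C(F)(F)F)c1`

On N4 of `C/[C:7]([CH3:3])=[CH:2]/[CH:9]=[N:4]/c1cccc(C(F)(F)F)c1` sits a 3-(trifluoromethyl)phenyl group, and on N4 of `C/[C:7]([CH3:3])=[CH:2]/[CH:9]=[N:4]/C1CC1` sits a cyclopropyl group. Everything else is drawn alike. N4 is double-bonded to C9, C9 is joined by a single bond to C2, and C2 is double-bonded to C7. C7 bears two methyl groups, and C3 is the carbon of one of them.

What happens to these atoms? The reaction is drawn as `C/[C:7]([CH3:3])=[CH:2]/[CH:9]=[N:4]/c1cccc(C(F)(F)F)c1>>C[C:7](=[CH2:3])/[CH:2]=[CH:9]\[NH:4]c1cccc(C(F)(F)F)c1`, and the cyclopropyl member is drawn the same way. H3 moves from C3 to N4: H3-C3 breaks and H3-N4 forms. Along the chain, C3-C7 rises to a double bond, C7-C2 drops to a single bond, C2-C9 rises to a double bond and C9-N4 drops to a single bond. The one change in structure therefore stands directly on an atom that gains a bond.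

What should that group do? The forecaster reasoned that N4 would have to use its lone pair to begin binding H3 as C9-N4 loosened. In the forecaster's view a cyclopropyl group would behave like a small alkyl group and would keep that lone pair available and high in energy. The forecaster argued that the 3-(trifluoromethyl)phenyl group would draw density out of N4 and tie the lone pair into the ring. It expected that member to need more reorganization on the way to the transition state. The forecaster concluded that the cyclopropyl member would have the lower barrier. It guessed a size for the gap as well.

Barriers are counted from the reactant at its lowest located minimum; unless something else is named they are given in electronic energy, in the gas phase, at ωB97M-V/def2-TZVP//B3LYP-D3(BJ)/def2-SVP. The blind forecast that the cyclopropyl member would have the lower barrier does not hold: the barrier in electronic energy above the reactant at its lowest located minimum at ωB97M-V/def2-TZVP//B3LYP-D3(BJ)/def2-SVP in the gas phase for the 3-(trifluoromethyl)phenyl member, 29.2 kcal/mol, is lower than that for the cyclopropyl member, 32.4 kcal/mol. For the size of the gap, the blind forecast of 2.0 kcal/mol for the gap by which the cyclopropyl member would lie below the other, both barriers taken in electronic energy above the reactant at its lowest located minimum at ωB97M-V/def2-TZVP//B3LYP-D3(BJ)/def2-SVP in the gas phase, came out 5.2 kcal/mol too large.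

What does the group on N4 do to the barrier? The barrier in electronic energy above the reactant at its lowest located minimum at ωB97M-V/def2-TZVP//B3LYP-D3(BJ)/def2-SVP in the gas phase of the 3-(trifluoromethyl)phenyl member lies 3.2 kcal/mol below that of the cyclopropyl member.

What do the two transition states look like? The bond orders are of Wiberg's kind, in the IAO basis, at B3LYP-D3(BJ)/def2-SVP. The group stands on N4. The bonds to ask about are H3-N4, at that atom, and then H3-C3, at the carbon that gives up the hydrogen. The two members are about the same in the mean share of their change in bond order that the two forming and breaking bonds have made, the share of its change in bond order that H3-N4 has made, the share of its change in bond order that H3-C3 has made and the synchronicity, all at the transition state. Within one member, H3-C3 and H3-N4 are about equally far along at the transition state of the 3-(trifluoromethyl)phenyl member. Along the path, the transition state is central in both members.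

Where does the step end? Each product carries the former H3 on N4 and a methylene end at C3: `C=C(C)/C=C\Nc1cccc(C(F)(F)F)c1` and `C=C(C)/C=C\NC1CC1`. For these two products, the reaction energy in electronic energy between the reactant and the product, each at its lowest located minimum at ωB97M-V/def2-TZVP//B3LYP-D3(BJ)/def2-SVP in the gas phase for the 3-(trifluoromethyl)phenyl member, 2.6 kcal/mol, is lower than that for the cyclopropyl member, 5.8 kcal/mol.

A second pair of barriers closes the comparison. The barrier in electronic energy above the reactant at its lowest located minimum at B3LYP-D3(BJ)/def2-SVP in the gas phase for the 3-(trifluoromethyl)phenyl member, 25.3 kcal/mol, is lower than that for the cyclopropyl member, 28.6 kcal/mol.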